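`C/[N:4]=[NH+:1]/[CH2-:3].C=[C:8]1C[NH:5]1`

Two bonds have to be made here, C3-N5 and N4-C8, and one bond, N5-C8, has to be broken. The partners are `C/[N:4]=[NH+:1]/[CH2-:3]` and `C=[C:8]1C[NH:5]1`. In the open-chain partner, C3 is the methylene end that carries the negative formal charge, N1 next to it carries the positive one, and N4 at the other end bears a methyl group. The other partner is a three-membered ring in which N5 and C8 are directly joined, and C8 also holds a methylene group outside the ring. When N5 and C8 part, N5 takes up C3 and C8 takes up N4, so the three-atom chain is set into the small ring and the product `C=[C:8]1C[NH:5][CH2:3][NH:1][N:4]1C` is a six-membered ring. At the saddle point the reacting atoms form a ring of five atoms: C3, N1, N4, C8 and N5.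

A practical reader then asks two things. How high is the climb to that saddle point? And how does the number move when the same structures are handed to another level of theory? One convention comes before any energy: energies are given in electronic energy at B3LYP-D3(BJ)/def2-SVP in the gas phase, unless something else is named, and a barrier is counted from the separated molecules. At the geometry's own level the result is a barrier in electronic energy above the separated molecules at B3LYP-D3(BJ)/def2-SVP in the gas phase that comes to 27.3 kcal/mol.

The other two levels are single points on those optimised structures. Taking them one after another, the step is given a barrier in electronic energy above the separated molecules at M06-2X/def2-TZVP//B3LYP-D3(BJ)/def2-SVP in the gas phase that comes to 31.0 kcal/mol. Set against the starting value, in electronic energy in the gas phase, the change from B3LYP-D3(BJ)/def2-SVP to M06-2X/def2-TZVP//B3LYP-D3(BJ)/def2-SVP raises the barrier, counted from the separated molecules, by 3.8 kcal/mol. The remaining level assigns the step a barrier in electronic energy above the separated molecules at ωB97M-V/def2-TZVP//B3LYP-D3(BJ)/def2-SVP in the gas phase that comes to 30.7 kcal/mol. For this one, in electronic energy in the gas phase, the change from B3LYP-D3(BJ)/def2-SVP to ωB97M-V/def2-TZVP//B3LYP-D3(BJ)/def2-SVP raises the barrier, counted from the separated molecules, by 3.5 kcal/mol.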